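`C[N+:1](=[CH2:9])[CH2-:6].N#CC[CH:2]=[CH2:8]>>C[N:1]1[CH2:9][CH2:8][C@@H:2](CC#N)[CH2:6]1`

`C/[N+:1]([CH2-:6])=[CH:9]\[C:7](C)=O.N#CC[CH:2]=[CH2:8]>>C[N:1]1[CH2:6][C@H:2](CC#N)[CH2:8][C@@H:9]1[C:7](C)=O`

The two reactions shown share their class: either one, taken from left to right as drawn, is a 1,3-dipolar cycloaddition of an azomethine ylide to an alkene.

In the hydrogen member and the acetyl member alike, the left-hand side holds two molecules: an azomethine ylide with a methyl group on N1, and one alkene, whose C2 bears a cyanomethyl group and whose C8 is a terminal methylene carbon. The right-hand side holds one molecule, a saturated ring of five atoms that runs from N1 through C9, C8, C2 and C6 back to N1. On the left, N1 is double-bonded to C9 and bears a positive formal charge, and C6 bears a negative one; on the right, N1 has single bonds alone and neither charge is drawn. Two bonds form, C9-C8 and C6-C2. C8-C2 drops to a single bond. No connection between two atoms is gone from the drawing. The one group that is changed stands on C9: the hydrogen member has a hydrogen atom in that position, and the acetyl member has an acetyl group, attached through its carbonyl carbon C7. C9 is itself an atom whose bonds change, so the group sits directly on such an atom on both sides: on the left on the ylide carbon double-bonded to N1, on the right on the ring carbon between N1 and C8.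

A reaction energy is, for both members, the difference between the separate, relaxed molecules of the two sides, left-hand side subtracted from right-hand side; only the level changes; the reaction energies stay electronic and in the gas phase; reaction energies are ranked with their signs, the more negative being the lower, and not ranked at 1.0 kcal/mol or less apart; structures are not part of the comparison: reactants and products are those optimised at B3LYP-D3(BJ)/def2-SVP for both levels.

At B3LYP-D3(BJ)/def2-SVP the reaction energy of the hydrogen member is -71.7 kcal/mol and that of the acetyl member -55.0 kcal/mol; the difference comes to 16.7 kcal/mol, and the lower value belongs to the hydrogen member.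

The hydrogen member's reaction energy at B3LYP-D3(BJ)/def2-TZVP amounts to -64.4 kcal/mol, the acetyl member's to -48.0 kcal/mol; the two differ by 16.4 kcal/mol, with the hydrogen member the lower.

The difference, the acetyl member's reaction energy less the hydrogen member's, is itself a reaction energy: that of a formal exchange, the acetyl member's reaction run forwards and the hydrogen member's run backwards.

From B3LYP-D3(BJ)/def2-SVP to B3LYP-D3(BJ)/def2-TZVP, +7.3 kcal/mol is the shift of the hydrogen member's reaction energy and +7.0 kcal/mol that of the acetyl member's; the difference reads +16.7 kcal/mol at B3LYP-D3(BJ)/def2-SVP and +16.4 kcal/mol at B3LYP-D3(BJ)/def2-TZVP and so changes by 0.3 kcal/mol.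

From 487 reactions of this class 603 pairs were formed and counted: a pair's difference changes by a median of 0.5 kcal/mol, against 6.9 kcal/mol for a reaction energy alone, both as sizes; in eight pairs out of ten the change is 1.1 kcal/mol or less; for the 488 pairs that can be ranked at B3LYP-D3(BJ)/def2-SVP, the ranking at B3LYP-D3(BJ)/def2-TZVP is the same in 441, reversed in none and too close to call in 47; this pair was itself counted for the class.

If a further pair from the class is to be judged, take the difference at B3LYP-D3(BJ)/def2-TZVP to be its value at B3LYP-D3(BJ)/def2-SVP: within 1.1 kcal/mol of that value eight times out of ten; in 441 of the 488 ranked pairs the lower member stays the same; for a single reaction energy the median shift is 6.9 kcal/mol: at least twice a difference's 0.5 kcal/mol; what is measured is the change of level, not the error of either level.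

For this pair the rule is off by 0.3 kcal/mol, a miss within the 1.1 kcal/mol that covers eight pairs in ten; the hydrogen member stays the lower member, at B3LYP-D3(BJ)/def2-SVP and at B3LYP-D3(BJ)/def2-TZVP.

How often such an estimate holds was counted on some computed cases of the class; for further cases it may hold less often.

B3LYP-D3(BJ)/def2-TZVP puts the reaction energies too high: on the same geometries ωB97M-V/def2-TZVP gives -75.8 kcal/mol for the hydrogen member and -61.8 kcal/mol for the acetyl member.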